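`C[N+:7](C)([O-:2])[CH2:1]/[CH:4]=[CH:3]/c1ccc(F)cc1>>C[N:7](C)[O:2][C@H:3](c1ccc(F)cc1)[CH:4]=[CH2:1]`

`C[N+:7](C)([O-:2])[CH2:1]/[CH:4]=[CH:3]/c1ccc(C#N)cc1>>C[N:7](C)[O:2][C@@H:3](c1ccc(C#N)cc1)[CH:4]=[CH2:1]`

One class holds both reactions shown: taken from left to right as drawn, either one is a [2,3]-Meisenheimer rearrangement of an allylic amine oxide.

Apart from the products' opposite configurations at C3, which are arbitrary as each reaction gives both enantiomers, one thing separates the two drawings: the 4-fluorophenyl member has a fluorine atom on its benzene ring where the 4-cyanophenyl member has a cyano group. The left-hand side of each reaction is an amine oxide. N7 carries two methyl groups and a positive formal charge, and it is bonded to O2, which has a negative formal charge. N7 is also bonded to C1, a methylene carbon joined to C4. C4 is double-bonded to C3, and C3 holds the benzene ring. The right-hand side is a neutral molecule in which O2 links N7 to C3. C3-O2 forms, and C1-N7 breaks. C4-C1 rises to a double bond, which leaves C1 as a terminal methylene, and C3-C4 drops to a single bond. The formal charges on N7 and O2 are gone, and C3 becomes a stereocentre bearing a hydrogen, the ring, O2 and C4. The changed group is on none of these atoms and next to none of them. On both sides of each reaction, the ring that carries it is bonded to C3, and the fluorine atom or cyano group stands at the ring position opposite that bond, further off from the atoms whose bonds change.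

The level B3LYP-D3(BJ)/def2-SVP and electronic energy are common to the four reaction energies; reaction energies are ranked with their signs, the more negative being the lower, and not ranked at 1.0 kcal/mol or less apart; right-hand side less left-hand side, taken between the reactant and the product, each at its lowest located minimum: that is either member's reaction energy; reactants and products keep their gas-phase structures, and the solvent model is applied to these in a single-point calculation.

In the gas phase the 4-fluorophenyl member shows a reaction energy of -12.4 kcal/mol, the 4-cyanophenyl member one of -11.5 kcal/mol, 0.9 kcal/mol from each other: no lower member is named.

Taken in a conductor-like polarizable continuum model of acetonitrile, the reaction energy is -4.7 kcal/mol in the 4-fluorophenyl member's case and -2.9 kcal/mol in the 4-cyanophenyl member's; the two differ by 1.8 kcal/mol, with the 4-fluorophenyl member the lower.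

The difference, the 4-cyanophenyl member's reaction energy less the 4-fluorophenyl member's, is itself a reaction energy: that of a formal exchange, the 4-cyanophenyl member's reaction run forwards and the 4-fluorophenyl member's run backwards.

The step from the gas phase to the conductor-like model of acetonitrile changes the reaction energy of the 4-fluorophenyl member by +7.7 kcal/mol and that of the 4-cyanophenyl member by +8.6 kcal/mol; the difference between the two changes by 0.9 kcal/mol, from +0.9 kcal/mol to +1.8 kcal/mol.

From 31 reactions of this class 40 pairs were formed and counted: a pair's difference changes by a median of 0.7 kcal/mol, against 7.6 kcal/mol for a reaction energy alone, both as sizes; in eight pairs out of ten the change is 1.0 kcal/mol or less; of 22 pairs with a lower member in the gas phase, that member is still the lower in the conductor-like model of acetonitrile in 20, the other one in none, and the call is too close in 2; this pair was itself counted.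

If a further pair from the class is to be judged, the difference in the gas phase serves as the estimate in the conductor-like model of acetonitrile, to within 1.0 kcal/mol eight times out of ten; the ranking is kept in 20 of 22 ranked pairs; one reaction energy alone shifts by 7.6 kcal/mol in the median, at least double the 0.7 kcal/mol of a difference; the counts compare one setting with the other and give no verdict on the continuum model.

Held against that rule, this pair's difference changes by 0.9 kcal/mol, within the rule's 1.0 kcal/mol; in the gas phase no lower member can be named, while in the conductor-like model of acetonitrile the 4-fluorophenyl member lies lower.

How often such an estimate holds was counted on some computed cases of the class; for further cases it may hold less often.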